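`[CH2:6]=[CH2:1].N[CH:5](N)[CH3:8]`

Two amino groups stand on C5 in the reaction as drawn, `[CH2:6]=[CH2:1].N[CH:5](N)[CH3:8]>>[CH3:1][CH3:6].N[C:5](N)=[CH2:8]`. C5 also bears H5 and a methyl group, whose carbon is C8, and H8 is one of the three hydrogens on C8. The partner is ethene, whose carbons C1 and C6 carry hydrogens alone. Both molecules are neutral, with no formal charge on any atom. Steps of two public data sets, computed anew, with the same pattern of forming, breaking and order-changing bonds between the same elements make up its class.

Which molecule gives up hydrogen, and which takes it up? The diamine gives up two hydrogens from two neighbouring carbons: H5 from C5 and H8 from C8. Ethene takes up both of them, one on each of its carbons.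

Which bonds to hydrogen change? Two bonds break, H5-C5 and H8-C8. Two bonds form, C6-H5 and C1-H8. Each hydrogen goes to its own carbon of ethene.

What happens between the carbons? C1-C6 drops to a single bond. C5-C8 rises to a double bond. No bond joins a carbon of one molecule to a carbon of the other, and no bond to either nitrogen changes.

What do the reacting atoms form at the saddle point? They form a ring of six atoms, running C1, C6, H5, C5, C8, H8 and back to C1.

What comes out of the step? One product is ethane, whose carbons C1 and C6 each bear one new hydrogen. The other is an ethene with both amino groups on C5 and a methylene end at C8.

On geometries from B3LYP-D3(BJ)/def2-SVP throughout: electronic energies in the gas phase, with barriers from the separated molecules. From B3LYP/def2-SVP to B3LYP-D3(BJ)/def2-SVP this step's barrier goes from 46.1 kcal/mol to 41.6 kcal/mol: by -4.5 kcal/mol. For that change the class's median is -5.7 kcal/mol over 71 steps computed alike; eight of ten lie between -6.9 kcal/mol and -4.7 kcal/mol; this step lies over the upper end of that span. What to allow for on a next step of this class computed alike: 1.2 kcal/mol around the barrier at B3LYP/def2-SVP with the class's median added, as in eight of ten or more of these steps. This step's own sum, 40.4 kcal/mol, misses its barrier at B3LYP-D3(BJ)/def2-SVP by 1.2 kcal/mol: within the allowance; the allowance is the longer of the span's two sides, so a step beyond the span's nearer end can still lie within the allowance; with nothing added the two barriers lie 4.5 kcal/mol apart; this step is one of the 71 steps counted.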